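Two bonds to make and two to break: that is your first reading of this drawing, `c1c(F)c([C@@:10]([O-:7])(OC)[NH+:8]2CCCC2)c(-c2cc3c(cc2)[C@@H]([C@H](CO3)Cc2ccccc2)O)cc1F.c1cc[c:4](=[O:6])[nH:1]c1>>c1c(-c2cc(cc(c2[C@@:10]([OH:7])(OC)[N:8]2CCCC2)F)F)cc2OC[C@H](Cc3ccccc3)[C@H](c2c1)O.[c:4]1([OH:6])[n:1]cccc1`. O7-H1 and H8-O6 form; N8-H8 and N1-H1 break. The step is a proton relay via 2-pyridone which converts a zwitterionic tetrahedral adduct into the neutral one.

What sits on the reacting atoms? In the substrate, C10 carries a methoxy group, the fluorinated aryl ring, O7 with its negative charge and N8 with its positive charge. N8 is a ring nitrogen, and it holds H8. In the pyridone, H1 sits on N1, and C4, next to N1, bears O6 through a double bond. Now look at the products. The former H1 stands on O7, the former H8 stands on O6, N8 is neutral, and O6-C4 is drawn as a single bond. You will also notice that C10-O7 and C10-N8 are drawn single on both sides.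

So what do you ask? How long are the four bonds at the saddle point, and which hydrogen stands closer to its new oxygen? What do the bonds at C10 look like there?

Take the two bonds that break: the calculation returns N8-H8 measuring 1.04 Å at the reactant end of the path and N1-H1 measuring 1.05 Å at the reactant end. Now the transition state. N1-H1 at the saddle, 1.34 Å, is longer than N8-H8, 1.09 Å. And on the oxygen side? H8-O6 in the transition state, 1.55 Å, is longer than O7-H1, 1.15 Å. The two new bonds, in the optimised products, stand at O7-H1 measuring 0.99 Å in the path's last minimum and H8-O6 measuring 1.00 Å at the product end of the path.

Lengths are one measure and bond orders are another; the Wiberg bond orders stem from GFN2-xTB. Around H1, the saddle point structure has a bond order of 0.37 for N1-H1 in the transition state and a bond order of 0.50 for O7-H1. Around H8, you find a bond order of 0.72 for N8-H8 and a bond order of 0.16 for H8-O6. And the heavy atoms? The calculation shows a bond order of 1.13 for C10-O7, a bond order of 0.80 for C10-N8 and a bond order of 1.40 for O6-C4.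

How high is the barrier, then, and where does the step finish? You need one convention for that: barriers start from the reactant-side minimum, as gas-phase free energy (low modes treated after Grimme, 298 K, 1 atm), if nothing else is said; at the start of the path the molecules lie together as one complex. The neural network potential OrbMol v2 supplied both geometries and energies. The calculation shows a 1.6 kcal/mol barrier. For the finish, this step has a reaction energy of -1.4 kcal/mol, between the minima at either end, with the products together as one complex. The barrier is that of one starting conformer. The potential imitates ωB97M-V in def2-TZVPD. To match DFT on steps of this kind, the energy of the saddle point was lowered by three tenths of a kcal/mol.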